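`O=c1o[cH:4][cH:3][cH:8][cH:9]1.C1CC1[CH:6]=[CH2:1]>>O=C1O[C@@H:4]2[CH:3]=[CH:8][C@H:9]1[C@@H:6](C1CC1)[CH2:1]2`

`O=c1o[cH:4][cH:3][cH:8][cH:9]1.c1ccc(C[CH:6]=[CH2:1])cc1>>O=C1O[C@H:4]2[CH:3]=[CH:8][C@@H:9]1[C@H:6](Cc1ccccc1)[CH2:1]2`

The two reactions shown share their class: either one, taken from left to right as drawn, is a Diels-Alder reaction of a 2-pyrone with an alkene.

Same in both reactions: the left-hand side holds the pyrone, whose ring carbons run C4, C3, C8, C9 from the ring oxygen round to the carbonyl carbon. Beside it stands an alkene with C6 and C1 as its double-bonded carbons, C1 being the methylene end. The right-hand side of each reaction is one bicyclic molecule. Note for later: the two new bonds there are C9-C6 and C4-C1. No pair of bonded atoms gets separated; what goes is double bonds. C6-C1 drops to a single bond, C3-C4 drops to a single bond and C9-C8 drops to a single bond, while C8-C3 rises to a double bond. C4 now has the ring oxygen, C3 and C1 as neighbours, and C9 has the carbonyl carbon, C8 and C6.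

The one thing that changes between the reactions is the group on C6, named by the members themselves. In the cyclopropyl member, a carbon of the cyclopropyl ring is bonded to C6. In the benzyl member, a methylene carbon is bonded to C6, and that methylene carries the phenyl ring. On both sides of both reactions the group sits directly on C6, an atom whose bonds change: an alkene carbon on the left, and on the right a carbon bonded to C9 and C1.

Neither the kind of energy nor the medium changes: each number is an electronic reaction energy in the gas phase; which member has the lower, that is the more negative, reaction energy is said only for differences above 1.0 kcal/mol; a reaction energy is, for both members, the difference between the separate, relaxed molecules of the two sides, left-hand side subtracted from right-hand side; structures are not part of the comparison: reactants and products are those optimised at B3LYP-D3(BJ)/def2-SVP for both levels.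

The cyclopropyl member has a reaction energy of -25.6 kcal/mol at B3LYP-D3(BJ)/def2-SVP, the benzyl member one of -27.7 kcal/mol: the benzyl member is lower in reaction energy by 2.1 kcal/mol.

For the reaction energy at B3LYP-D3(BJ)/def2-TZVP the calculation returns -19.3 kcal/mol for the cyclopropyl member and -21.2 kcal/mol for the benzyl member: a difference of 1.9 kcal/mol, and the benzyl member lies lower.

Run the benzyl member's reaction forwards and the cyclopropyl member's backwards, on paper: the energy of that exchange is the benzyl member's reaction energy less the cyclopropyl member's.

Putting B3LYP-D3(BJ)/def2-TZVP in place of B3LYP-D3(BJ)/def2-SVP shifts the cyclopropyl member's reaction energy by +6.3 kcal/mol and the benzyl member's by +6.5 kcal/mol; the difference reads -2.1 kcal/mol at B3LYP-D3(BJ)/def2-SVP and -1.9 kcal/mol at B3LYP-D3(BJ)/def2-TZVP and so changes by 0.2 kcal/mol.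

The count for this class covers 178 pairs built from 125 reactions: the median sizes are 6.5 kcal/mol for the shift of a reaction energy and 0.4 kcal/mol for the change of a difference; in eight pairs out of ten the change stays at 0.8 kcal/mol or less; ranking is possible at B3LYP-D3(BJ)/def2-SVP for 124 pairs: at B3LYP-D3(BJ)/def2-TZVP the ranking comes out the same in 114, opposite in none, too close to call in 10; this pair was itself counted.

On a further pair from this class, take the difference at B3LYP-D3(BJ)/def2-TZVP to be its value at B3LYP-D3(BJ)/def2-SVP: within 0.8 kcal/mol of that value eight times out of ten; of the 124 ranked pairs the ranking survives in 114; for a single reaction energy the median shift is 6.5 kcal/mol, two times the difference's 0.4 kcal/mol or more; agreement between the two settings is counted; the accuracy of either level is a separate matter.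

In this pair the difference changes by 0.2 kcal/mol, within the rule's 0.8 kcal/mol; the ranking is the same both times: the benzyl member lies lower at B3LYP-D3(BJ)/def2-SVP and at B3LYP-D3(BJ)/def2-TZVP.

How often such an estimate holds was counted on some computed cases of the class; for further cases it may hold less often.

On the same geometries the more reliable ωB97M-V/def2-TZVP gives reaction energies of -30.7 kcal/mol for the cyclopropyl member and -32.0 kcal/mol for the benzyl member.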